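I start with what is drawn. The reactant is `N/[CH:5]=[CH:1]\C[C:9](=O)[NH2:7]`. C5 carries an amino group and is double-bonded to C1. C1 is joined through a methylene group to C9. C9 is the carbonyl carbon of a primary amide, and N7 is its nitrogen. The product is `N[CH:5]([C@H:1]1C[C:9]1=O)[NH2:7]`. There C1, the methylene carbon and C9 make a three-membered ring that keeps the carbonyl oxygen on C9. C5 now holds two amino groups.

I list the bonds. C9-C1 forms. N7-C5 forms. C9-N7 breaks. C5-C1 drops to a single bond. The four reacting atoms C1, C5, N7 and C9 make a ring of four at the transition state. I commit to that and go on.

What would one expect from the structures alone? The forecaster reasoned that the product is costly, since a carbonyl would be forced into a small ring and the amide would be given up. It reasoned that the step should therefore run strongly uphill, and that the transition state should be late. On sequence, the forecaster expected C1 to push into C9 at the start. It thought that N7 would then be expelled from C9, and that only a loosened N7 would swing over to C5. The forecaster pictured two stages through one saddle, ring closure with release of the nitrogen and then its capture. It expected a very high barrier.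

Now I walk the path. Two conventions come in here. On energies: unless something else is named, an energy here is an electronic energy at B3LYP-D3(BJ)/def2-SVP in the gas phase, and a barrier is counted from the minimum at the reactant end of the path. On bonding: by bond order is meant the Wiberg bond order in the IAO basis.

I look near the start of the stretch. I want the positions of N7 relative to C5 and to C9, and of C1 relative to C9. The calculation gives that at 25% of the stretch of the path in which the bonds change the electronic energy at B3LYP-D3(BJ)/def2-SVP in the gas phase is 56.3 kcal/mol above the minimum at the reactant end of the path, with C9-C1 at 2.22 Å (bond order 0.09), N7-C5 at 2.11 Å (0.15), C9-N7 at 1.48 Å (0.95).

Where is the top? The calculation places it plainly: the transition state comes at 44% of the stretch of the path in which the bonds change. On the position: the blind forecast that the transition state would be late does not hold: judged by how far the bond changes have come, the transition state is central.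

How high is it? For the climb the calculation gives a barrier of 75.5 kcal/mol in electronic energy above the minimum at the reactant end of the path at B3LYP-D3(BJ)/def2-SVP in the gas phase. A second level on the same geometry gives a barrier of 76.0 kcal/mol in electronic energy above the minimum at the reactant end of the path at ωB97M-V/def2-TZVP//B3LYP-D3(BJ)/def2-SVP in the gas phase. On the height: the blind forecast of 46.0 kcal/mol for the barrier in electronic energy above the minimum at the reactant end of the path at B3LYP-D3(BJ)/def2-SVP in the gas phase came out 29.5 kcal/mol too low.

Which of the two bonds at nitrogen moves sooner? I check the saddle itself. There, at the transition state, N7-C5 is further along than C9-N7. I check the carbon-carbon bond against the new bond at nitrogen as well: along the path C9-C1 lags behind N7-C5. On the sequence: the blind forecast that C9-N7 would change before N7-C5 along the path does not hold: along the path C9-N7 lags behind N7-C5.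

Is there a resting place between the changes? On the shape: the forecast that the path would run in two stages holds: the path runs in two stages through a single transition state, with no minimum between them.

Now I go to the product end. I want to see the three-membered ring, the bond from N7 to C5, and the gap between C9 and N7. The calculation gives that at 99% of the stretch of the path in which the bonds change the electronic energy at B3LYP-D3(BJ)/def2-SVP in the gas phase is 55.8 kcal/mol above the minimum at the reactant end of the path, with C9-C1 at 1.51 Å (bond order 0.91), N7-C5 at 1.49 Å (0.95), C9-N7 at 2.28 Å (0.10).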